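`COCC[S:2]C.C[CH2:3][Br:1]`

Student: Which number is the barrier of this step, when one saddle point can be quoted in so many ways?

Tutor: Start with the atoms that react. S2 carries a methyl group and a two-carbon chain that ends in a methoxy group, and C3 is a methylene carbon bonded to a methyl group and to Br1. The reaction as drawn is `COCC[S:2]C.C[CH2:3][Br:1]>>COCC[S@+:2](C)[CH2:3]C.[Br-:1]`. As drawn, from left to right, this step is a bimolecular alkylation of a sulfide by an alkyl halide to a sulfonium salt. S2-C3 forms and C3-Br1 breaks, which leaves a formal positive charge on S2 and a bromide ion beside it.

Two questions are open. How high is the saddle point in each kind of energy? And from which starting point is it counted?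

We need one convention to begin with. Energies are given in electronic energy at ωB97M-V/def2-TZVP//B3LYP-D3(BJ)/ma-def2-SVP (with p functions on hydrogen) in a conductor-like polarizable continuum model of acetonitrile, unless something else is named, and a barrier is counted from the separated molecules; the geometries were optimised in that medium too. On that footing the calculation finds a barrier of 17.4 kcal/mol in electronic energy above the separated molecules at ωB97M-V/def2-TZVP//B3LYP-D3(BJ)/ma-def2-SVP (with p functions on hydrogen) in a conductor-like polarizable continuum model of acetonitrile. With zero-point energy included, the step has a barrier of 17.6 kcal/mol in electronic energy with zero-point energy above the separated molecules at ωB97M-V/def2-TZVP//B3LYP-D3(BJ)/ma-def2-SVP (with p functions on hydrogen) in a conductor-like polarizable continuum model of acetonitrile. Passing to enthalpy, the step shows a barrier of 17.9 kcal/mol in enthalpy above the separated molecules at ωB97M-V/def2-TZVP//B3LYP-D3(BJ)/ma-def2-SVP (with p functions on hydrogen) in a conductor-like polarizable continuum model of acetonitrile.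

Now comes the kind of energy that most people mean when they speak of a barrier. The free energy of activation is the free energy of the saddle point minus that of the state the count starts from, at a stated temperature and standard state. The harmonic treatment comes first, with a barrier of 28.8 kcal/mol in free energy (harmonic, 1 atm) above the separated molecules at ωB97M-V/def2-TZVP//B3LYP-D3(BJ)/ma-def2-SVP (with p functions on hydrogen) in a conductor-like polarizable continuum model of acetonitrile. Grimme's handling of the low modes then gives a barrier of 29.8 kcal/mol in free energy (low modes after Grimme, 1 atm) above the separated molecules at ωB97M-V/def2-TZVP//B3LYP-D3(BJ)/ma-def2-SVP (with p functions on hydrogen) in a conductor-like polarizable continuum model of acetonitrile. Next, change the standard state. The harmonic treatment now yields a barrier of 26.9 kcal/mol in free energy (harmonic, 1 M) above the separated molecules at ωB97M-V/def2-TZVP//B3LYP-D3(BJ)/ma-def2-SVP (with p functions on hydrogen) in a conductor-like polarizable continuum model of acetonitrile. With the low modes after Grimme, the computed value is a barrier of 27.9 kcal/mol in free energy (low modes after Grimme, 1 M) above the separated molecules at ωB97M-V/def2-TZVP//B3LYP-D3(BJ)/ma-def2-SVP (with p functions on hydrogen) in a conductor-like polarizable continuum model of acetonitrile.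

Every count so far began at the separated molecules. The two partners also form a complex at the reactant end of the path, a minimum of its own. What does the barrier come to from there? From that minimum the saddle point stands at a barrier of 21.6 kcal/mol in electronic energy above the complex of the two partners at ωB97M-V/def2-TZVP//B3LYP-D3(BJ)/ma-def2-SVP (with p functions on hydrogen) in a conductor-like polarizable continuum model of acetonitrile. The low-mode free energy from the same minimum is a barrier of 21.5 kcal/mol in free energy (low modes after Grimme, 1 atm) above the complex of the two partners at ωB97M-V/def2-TZVP//B3LYP-D3(BJ)/ma-def2-SVP (with p functions on hydrogen) in a conductor-like polarizable continuum model of acetonitrile.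

How far apart do the two zeros lie? Counted from the complex of the two partners the barrier in electronic energy at B3LYP-D3(BJ)/ma-def2-SVP (with p functions on hydrogen) in a conductor-like polarizable continuum model of acetonitrile is 4.8 kcal/mol higher than counted from the separated molecules. One caution: in a basis of this size each partner borrows the other's basis functions once the two are close, which lowers the complex and the transition state by a few kcal/mol against the separated molecules (basis-set superposition).

Where does the step lead? The step has a reaction energy of -8.6 kcal/mol in electronic energy between the minima at the two ends of the path at ωB97M-V/def2-TZVP//B3LYP-D3(BJ)/ma-def2-SVP (with p functions on hydrogen) in a conductor-like polarizable continuum model of acetonitrile. It also has a reaction energy of -8.3 kcal/mol in electronic energy between the minima at the two ends of the path at B3LYP-D3(BJ)/ma-def2-SVP (with p functions on hydrogen) in a conductor-like polarizable continuum model of acetonitrile.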